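How far along its path does the saddle point lie when this molecule closes its ring, `CC(C)C/[C:5]([CH:3]=[CH2:4])=[CH:9]/[C:1](C)=[C:6]=O>>CC(C)C[C:5]1=[CH:3][CH2:4][C:6](=O)[C:1](C)=[CH:9]1`, and where does that stand among steps of its own kind?

The one bond to make is C6-C4, between the ketene carbon C6 and the methylene end C4. No bond breaks outright: C6-C1, C9-C5 and C3-C4 each drop to a single bond, while C1-C9 and C5-C3 each rise to a double bond. Read the reactant as a chain of six carbons, in the order C6, C1, C9, C5, C3, C4, with double and single bonds taking turns along it. As drawn, from left to right, this step is a six-electron ring closure of a dienylketene to a cyclohexa-2,4-dienone.

Take the reactant atom by atom. C6 holds the oxygen by a double bond and is joined to C1 by a second double bond, and this is the ketene unit. C1 bears a methyl group and links the ketene unit to C9. C9 bears one hydrogen and is double-bonded to C5. C5 is the branching point of the chain: it bears the isobutyl group and the vinyl group made up of C3 and C4. C3 bears one hydrogen, and C4 bears two hydrogens and ends the chain.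

Now look at the two atoms of the new bond. C6 carries the oxygen and C4 carries its two hydrogens, so neither end of C6-C4 bears a substituent beyond these. The carbon groups stand elsewhere: the methyl group on C1, the neighbour of C6, and the isobutyl group on C5, the neighbour of C3.

In the product the chain has closed. The ring has six atoms, C6, C1, C9, C5, C3 and C4, joined in that order and back to C6. No hydrogen changes its carbon: C4 holds two in both structures, C3 and C9 one each. C6 is now a ring ketone carbon, bonded to C1 and C4 and still holding its oxygen by a double bond. C4 is a ring methylene between C6 and C3. The ring has two carbon-carbon double bonds, C1-C9 with the methyl group on C1, and C5-C3 with the isobutyl group on C5.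

Counted from the minimum at the reactant end of the path, the energies are electronic, at B3LYP-D3(BJ)/def2-SVP in the gas phase; how far a bond has come is measured by the share made of its change in Wiberg bond order from end to end of the path. This step's barrier is 6.0 kcal/mol and its reaction energy -36.3 kcal/mol. The saddle point in numbers: C6-C4 2.26 Å (bond order 0.25). 25%: so far the forming bond has come at the saddle point; over 138 steps of the class, computed alike, the median is 27%, and the middle eight tenths run from 25% to 29%: this step lies at the lower edge of that span, within a point of its end. Up to a reaction energy of -29.2 kcal/mol, their median, these steps make up the more downhill half, with saddle points at a median of 25%; the other half at 28%: in this class the bonds have come less far at the saddle points of the more downhill steps; this step is of the more downhill half. From class to class: of the 159 classes computed alike, the third whose median reaction energies are the most downhill (-108.0 kcal/mol to -34.6 kcal/mol) has its classes' saddle points at a median of 26%, the middle third 39%, the third at the uphill end (-9.5 kcal/mol to +38.3 kcal/mol) 51%; this step's class, at -29.2 kcal/mol, is of the middle third; for related steps textbooks know this direction, the more downhill the earlier the saddle point, as the Hammond postulate. On a next step of this step's class allow for 2 points to either side of the class's median: eight of ten or more of its steps lie within that; less far the more downhill that next step is.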